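The bonds to be made and broken are read by their atom labels from the step `OC[CH-:4][NH+:3]=[CH2:8].N[CH:2]=O>>N[C:2](=O)[CH2:8][NH:3][CH2:4]CO`. The bonds that change in this step: a carbon-carbon bond forms, a carbon-hydrogen bond forms, a carbon-hydrogen bond breaks and a carbon-nitrogen double bond becomes a single bond; the members of its class, steps that start from two molecules, drawn from a public data set and recomputed here, share this pattern. The class takes in which changing bonds share an atom and leaves out all else in a structure; in size the members go up to 9 non-hydrogen atoms. One reactant, `[CH2:8]=[NH+:3][CH-:4]CO`, is an azomethine ylide: N3 bears one hydrogen and a formal positive charge, is double-bonded to the methylene carbon C8 and is single-bonded to C4. C4 carries a formal negative charge, one hydrogen and a hydroxymethyl group. The ylide has no net charge, with its two formal charges on the neighbouring atoms N3 and C4. The other reactant, `N[CH:2]=O`, is formamide, in which the carbonyl carbon C2 bears the amino group, the oxygen and H2. C8-C2 forms between the methylene end of the ylide and the carbonyl carbon of formamide. H2 passes from one molecule to the other: C2-H2 breaks and C4-H2 forms. C8-N3 drops to a single bond. At the saddle point the reacting atoms C2, H2, C4, N3 and C8 form a ring of five atoms. The product, `N[C:2](=O)[CH2:8][NH:3][CH2:4]CO`, is neutral: the new C8-C2 bond links the amide carbon to a methylene group on the amine nitrogen N3, and the former H2 stands on C4, now a methylene carbon next to N3. On geometries from B3LYP-D3(BJ)/def2-SVP throughout: electronic energies in the gas phase, with barriers from the separated molecules. This step's barrier reads 17.3 kcal/mol at M06-2X/def2-TZVP and 16.3 kcal/mol at ωB97M-V/def2-TZVP, a move by -1.0 kcal/mol. The 54 steps of its class computed alike show -1.4 kcal/mol in the median for that change, eight of ten between -2.1 kcal/mol and -0.5 kcal/mol: this step lies inside that span. For a next step computed alike expect the barrier at ωB97M-V/def2-TZVP within 0.9 kcal/mol of its barrier at M06-2X/def2-TZVP plus the class's median: eight of ten or more of the counted steps lay inside. If nothing is added, this step's barrier at M06-2X/def2-TZVP is 1.0 kcal/mol off the one at ωB97M-V/def2-TZVP; with the median added the sum reads 15.9 kcal/mol and misses by 0.4 kcal/mol: within the allowance. This step belongs to the 54 steps counted.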